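`[N-:5]=[N+:8]=[O:7].C/[CH:6]=[CH:9]/OC(F)(F)F>>C[C@@H:6]1[N:5]=[N:8][O:7][C@H:9]1OC(F)(F)F`

`[N-:5]=[N+:8]=[O:7].C/[CH:6]=[CH:9]/CC#N>>C[C@H:6]1[N:5]=[N:8][O:7][C@@H:9]1CC#N`

Read from left to right, both reactions drawn here are of one class: each is a 1,3-dipolar cycloaddition of nitrous oxide to an alkene.

What stays the same in both reactions is the three-atom partner, nitrous oxide, a chain with N8 at its centre, N5 at its nitrogen end and O7 at its oxygen end. Also common to both is the alkene core: C6 and C9 are joined by a double bond, each carries one hydrogen, C6 bears a methyl group, and the two substituents are drawn trans. In the trifluoromethoxy member and the cyanomethyl member alike, two bonds form: O7-C9 and N5-C6. O7-N8 drops to a single bond, as does C9-C6, and no bond is drawn as breaking. The one group that is changed stands on C9, an atom that receives a new bond. The trifluoromethoxy member has a trifluoromethoxy group there, attached through its own oxygen, an atom distinct from O7. The cyanomethyl member has a cyanomethyl group there, attached through its methylene carbon, with the cyano group beyond it. Each product is a five-membered ring running C6, N5, N8, O7, C9, with a nitrogen-nitrogen double bond. Its two ring carbons are stereocentres, one bearing the methyl group and the other the varied group.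

At 1.0 kcal/mol or less a gap counts as too close to call; electronic energy and the gas phase apply to every barrier here; the zero of both barriers is the separated molecules; each structure is the one optimised at B3LYP-D3(BJ)/def2-SVP, whatever the level of its energy.

The trifluoromethoxy member's barrier stands at 25.9 kcal/mol and the cyanomethyl member's at 24.8 kcal/mol at B3LYP-D3(BJ)/def2-SVP; the cyanomethyl member's is the lower by 1.1 kcal/mol.

At ωB97M-V/def2-TZVP, the trifluoromethoxy member has a barrier of 31.5 kcal/mol and the cyanomethyl member one of 30.2 kcal/mol; the gap is 1.3 kcal/mol, and the lower barrier is the cyanomethyl member's.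

With the change of level the trifluoromethoxy member's barrier moves by +5.6 kcal/mol and the cyanomethyl member's by +5.4 kcal/mol; the gap, the cyanomethyl member's barrier less the trifluoromethoxy member's, goes from -1.1 kcal/mol to -1.3 kcal/mol: a move of 0.2 kcal/mol.

Across 214 counted pairs of 201 reactions in this class, the median size of a barrier's move is 5.4 kcal/mol, that of a gap's move 0.4 kcal/mol; 0.9 kcal/mol or less is the move of eight gaps in ten; counted over the 120 pairs whose gap is called at B3LYP-D3(BJ)/def2-SVP: the same order at ωB97M-V/def2-TZVP in 100, the other order in none, too close to call in 20; this pair is one of those counted.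

When a further pair of the class is taken up, carry the gap over from B3LYP-D3(BJ)/def2-SVP to ωB97M-V/def2-TZVP unchanged and allow 0.9 kcal/mol, which covers eight cases of ten; against a gap's 0.4 kcal/mol, a barrier's own median move is 5.4 kcal/mol: twice as much or more; these numbers leave aside how near either level comes to the truth.

For this pair the gap's move is 0.2 kcal/mol: within the 0.9 kcal/mol that covers eight cases of ten; and the order stands: the lower barrier is the cyanomethyl member's at B3LYP-D3(BJ)/def2-SVP and at ωB97M-V/def2-TZVP.

How often such an estimate holds was counted on some computed cases of the class; for further cases it may hold less often.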